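Start with what the drawing gives you: `C[C@@H:4]1[C:2](=O)[CH:1]=[C:5]1c1ccco1>>C/[CH:4]=[C:5](\c1ccco1)[CH:1]=[C:2]=O`. As drawn, from left to right, this step is an electrocyclic ring opening of a cyclobutenone to a vinylketene. What sits on the reacting atoms? C4 carries a methyl group and one hydrogen, and it is a stereocentre. C5 carries a furyl group, joined through the furan carbon next to the furan oxygen. C1 carries one hydrogen, and C2 is the carbonyl carbon. How are these atoms linked in the reactant? The four carbons form a ring: C1 is double-bonded to C5, and C2 and C5 are each bonded to C4. Which bond breaks? C2-C4 breaks, and the ring opens there. What is new in the product? C5-C4 rises to a double bond, C2-C1 rises to a double bond, and C1-C5 drops to a single bond. C2 now bears its oxygen and C1 through two double bonds, at the ketene end of an open chain, and C4 bears the methyl group at the other end. Geometries from B3LYP-D3(BJ)/def2-SVP; on them electronic energies in the gas phase, barriers from the minimum at the reactant end of the path. This step's barrier is 25.0 kcal/mol at B3LYP-D3(BJ)/def2-SVP and 23.7 kcal/mol at B3LYP-D3(BJ)/def2-TZVP: it moves by -1.3 kcal/mol. The median move among 127 steps of its class computed alike is -1.4 kcal/mol; eight of ten moves range from -1.9 kcal/mol to -1.1 kcal/mol: this step lies inside that span. For a next step computed alike expect the barrier at B3LYP-D3(BJ)/def2-TZVP within 0.5 kcal/mol of its barrier at B3LYP-D3(BJ)/def2-SVP plus the class's median: it held in eight of ten or more of these steps. Left as it stands, this step's 25.0 kcal/mol at B3LYP-D3(BJ)/def2-SVP lies 1.3 kcal/mol from its barrier at B3LYP-D3(BJ)/def2-TZVP; after the median is added the sum, 23.6 kcal/mol, stands 0.1 kcal/mol away, within the allowance. This step belongs to the 127 steps counted.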